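Let us put the reaction on the board as drawn: `c1cc(nc(c1)C(=O)O)Cc1c2ccc([C:9](C)=[CH2:1])cn2nc1-c1ccccc1.C[CH:3]C>>n12cc([C:9]([CH2:1][CH:3](C)C)C)ccc2c(c(-c2ccccc2)n1)Cc1cccc(C(=O)O)n1`. On the left, C1 is a terminal methylene carbon, carrying two hydrogens and double-bonded to C9. C9 carries a methyl group and is bonded directly to a carbon of the fused ring system. In the other partner, the isopropyl radical, the unpaired electron sits on C3, and C3 bears two methyl groups and one hydrogen. Reading across the arrow, we see that C1-C3 forms and C1-C9 drops to a single bond. In the product, C9 carries the unpaired electron and keeps its methyl group and the fused ring system.

The step is an attack of a carbon radical on the methylene carbon of a vinyl arene.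

So what do we want to know? How far apart are C1 and C3 in the transition structure? How much has C1-C9 stretched there, compared with the two drawn structures? Let us set the pictures side by side. The reactant has C1-C9 of length 1.33 Å at the reactant end of the path. The saddle point has C1-C3 at 2.33 Å at the saddle, alongside C1-C9 measuring 1.36 Å at the saddle point. The product shows C1-C3 at 1.54 Å at the path's product end and C1-C9 measuring 1.50 Å in the path's last minimum.

Now we turn to the energies. How high is the climb, and where does the step finish? A neural network potential named OrbMol v2 gave both energies and geometries. For what comes next, barriers start from the complex of both partners, as gas-phase free energy (1 atm, 298 K, Grimme's treatment of low modes). The computation yields a barrier of 10.5 kcal/mol. For the step as a whole, we find a -22.1 kcal/mol reaction energy, from the first minimum to the last. The start is one located arrangement of the partners, in one conformer, which need not be the lowest. The potential stands in for ωB97M-V in def2-TZVPD.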